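Start with the groups as drawn. The starting material, `COc1ccc(C2=CCC(=O)O[C@@H]2C)cc1`, is a six-membered lactone. With the labels on, the whole change reads `COc1ccc([C:3]2=[CH:7][CH2:2][C:6](=O)[O:5][C@@H:4]2C)cc1>>COc1ccc(/[C:3]([CH:7]=[CH2:2])=[CH:4]\C)cc1.O=[C:6]=[O:5]`. C4 carries a methyl group and one hydrogen, and it is bonded to the ring oxygen O5. Next to it, C3 carries the anisyl group and is double-bonded to C7. C7 holds one hydrogen and is joined to the methylene carbon C2. C2 is joined to the carbonyl carbon C6, and C6 is bonded to O5, which completes the ring.

Two bonds break, C2-C6 and C4-O5. C6 and O5 leave as carbon dioxide, and O5-C6 rises to a double bond. The four carbons left behind become a diene: C2-C7 rises to a double bond, C3-C4 rises to a double bond, and C7-C3 drops to a single bond.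

The two paths change the same bonds, and each goes by the name of the alkene it gives. The Z-alkene path gives `[CH2:2]=[CH:7]/[C:3](=[CH:4]/C)c1ccc(OC)cc1`. The E-alkene path gives `[CH2:2]=[CH:7]/[C:3](=[CH:4]\C)c1ccc(OC)cc1`. All that separates them is how the methyl group on C4 ends up across the new C3-C4 double bond.

The forecaster pictured both paths as one fragmentation through a boat-shaped ring. The methyl on C4 would point either outward or inward as the ring opens. An outward methyl would end up cis to the anisyl group on C3 and give the Z-alkene. An inward methyl would end up trans to the anisyl group and give the E-alkene. That inward methyl should press on the hydrogens on C2 and on the oxygens of the leaving fragment. It would also force the reactant to start from a higher conformer with the methyl pseudo-axial. On the Z-alkene path the anisyl ring would simply twist out of the diene plane at small cost. The forecaster judged that the inward penalty would bear directly on the breaking bonds. The forecaster expected that the Z-alkene path would have the lower barrier. The forecaster guessed a figure for the gap as well.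

Barriers are counted from the reactant at its lowest located minimum; unless something else is named they are given in electronic energy, in the gas phase, at ωB97M-V/def2-TZVP//B3LYP-D3(BJ)/def2-SVP. On the order of the two barriers, the blind forecast that the Z-alkene path would have the lower barrier holds: the barrier in electronic energy above the reactant at its lowest located minimum at ωB97M-V/def2-TZVP//B3LYP-D3(BJ)/def2-SVP in the gas phase on the Z-alkene path, 42.5 kcal/mol, is lower than that on the E-alkene path, 51.0 kcal/mol. The blind forecast of 3.0 kcal/mol for the gap by which the Z-alkene path would lie below the other, both barriers taken in electronic energy above the reactant at its lowest located minimum at ωB97M-V/def2-TZVP//B3LYP-D3(BJ)/def2-SVP in the gas phase, came out 5.5 kcal/mol too small.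

Set side by side, the barrier in electronic energy above the reactant at its lowest located minimum at ωB97M-V/def2-TZVP//B3LYP-D3(BJ)/def2-SVP in the gas phase of the E-alkene path lies 8.5 kcal/mol above that of the Z-alkene path. For this ring, the Z-alkene path is favoured over the E-alkene path, of the paths computed.

What do the two transition states look like? The bonds to ask about are the two that break, C2-C6 and C4-O5. The bond orders are of Wiberg's kind, in the IAO basis, at B3LYP-D3(BJ)/def2-SVP. Along the reaction coordinate, the transition state is central in both paths. Taking the two alkenes in turn, at the Z-alkene transition state, C2-C6 is less advanced than C4-O5. At the E-alkene transition state, C2-C6 is less advanced than C4-O5. Placed next to each other, the two paths are about the same in the mean share of their change in bond order that the two breaking bonds have made, the share of its change in bond order that C2-C6 has made, the share of its change in bond order that C4-O5 has made and the synchronicity, all at the transition state.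

At the product end of each path, the reaction energy in electronic energy between the separate, relaxed molecules of the two sides at ωB97M-V/def2-TZVP//B3LYP-D3(BJ)/def2-SVP in the gas phase on the Z-alkene path, 4.4 kcal/mol, is lower than that on the E-alkene path, 5.8 kcal/mol. One further pair of barriers comes from the method behind the geometries: the barrier in electronic energy above the reactant at its lowest located minimum at B3LYP-D3(BJ)/def2-SVP in the gas phase on the Z-alkene path, 37.2 kcal/mol, is lower than that on the E-alkene path, 45.2 kcal/mol.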